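`C/[N:6]=[CH:4]/[CH:2]=[CH:1]\[O:7][C:5](=O)c1cc(F)cc(F)c1`

One bond has to be made, N6-C5, and one has to be broken, O7-C5, in this reaction: `C/[N:6]=[CH:4]/[CH:2]=[CH:1]\[O:7][C:5](=O)c1cc(F)cc(F)c1>>C[N:6](/[CH:4]=[CH:2]\[CH:1]=[O:7])[C:5](=O)c1cc(F)cc(F)c1`. The step drawn here, read from left to right, is a 1,5-shift of an acyl group from oxygen to nitrogen.

The reactant is an open chain running O7, C1, C2, C4, N6, and each end of it carries a functional group. The nitrogen end is an imine: N6 is double-bonded to C4 and bears a methyl group. The oxygen end is an enol ester: C1 is double-bonded to C2, and O7 links C1 to the carbonyl carbon C5. Beyond O7 and its carbonyl oxygen, C5 bears a phenyl ring with fluorine atoms at both meta positions. In the reactant, the two double bonds of the chain, one at N6 and one at C1, are separated by the single bond between C4 and C2.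

The product is an isomer of the reactant, with an amide at one end of the chain and an aldehyde at the other. N6 is the amide nitrogen, bonded to the methyl carbon, C4 and C5. C5 is the amide carbonyl carbon, and its bond to O7 is gone. O7 is the aldehyde oxygen on C1. C1-O7 rises to a double bond, and C2-C1 drops to a single bond. C4-C2 rises to a double bond, and N6-C4 drops to a single bond. In the product, the carbon-carbon double bond stands between the amide nitrogen and the aldehyde carbon.

Both reaction energies are taken between the reactant and the product, each at its lowest located minimum, the reactant side's energy being taken off the product side's; energies, geometries and harmonic frequencies alike come from B3LYP-D3(BJ)/def2-SVP, gas phase; in this class one molecule becomes another. For this step the calculation gives a reaction energy of -6.1 kcal/mol in electronic energy and of -5.4 kcal/mol with zero-point energy: its correction is +0.7 kcal/mol. Zero-point energy is what vibrations hold even at absolute zero; as many molecules leave as entered, and what changes is how stiff the vibrations are. Leaving the class aside and counting all 14,077 computed steps in which one molecule becomes another, none larger than 26 non-hydrogen atoms, the corrections centre on a median of 0.0 kcal/mol, with four in five between -0.9 kcal/mol and +1.8 kcal/mol; without a class to go by, the estimate is the electronic reaction energy itself, give or take 1.8 kcal/mol. Among 156 counted steps of this class the median correction is +0.8 kcal/mol; +0.3 kcal/mol to +1.3 kcal/mol holds four in five; the step told here stands inside that range. The class's rule gives a further step's reaction energy with zero-point energy as its electronic reaction energy plus 0.8 kcal/mol, give or take 0.5 kcal/mol (how far that range reaches from its median); the margins told here describe the correction's spread, not the reaction energy's accuracy. On this step the coarser rule adds nothing: -6.1 kcal/mol against -5.4 kcal/mol computed, 0.7 kcal/mol apart, inside the coarser rule's margin of 1.8 kcal/mol. By the class's rule the estimate is -6.1 kcal/mol plus 0.8 kcal/mol, or -5.3 kcal/mol: a gap of 0.1 kcal/mol to the computed -5.4 kcal/mol, inside that rule's margin of 0.5 kcal/mol; on this step the class's rule is the closer of the two.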